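This case opens with a blind forecast, and what the forecaster saw were the structures, the bonds that change, the level and the medium, with no number of the calculation among them. The reaction as drawn is `C/[CH:5]=[C:4](\N)[CH2:6][C:8]#N>>C[C@@H:5]([C:8]#N)[C:4](N)=[CH2:6]`.

On the left, C8 is the carbon of the cyano group and is bonded to the methylene carbon C6. C6 is bonded to C4, which bears the amino group and has a double bond to C5, and C5 bears the methyl group. On the right, C8 is bonded to C5, which is now a saturated carbon bearing the methyl group, the cyano group and one hydrogen. C4 keeps the amino group and has its double bond to C6, a methylene end. The cyano group has thus moved from one end of a three-carbon unit to the other: C6-C8 breaks, C5-C8 forms, C4-C5 drops to a single bond and C6-C4 rises to a double bond. No second reagent appears on either side of the arrow.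

From these structures the forecaster reasoned that the shift had to run through a cyclic arrangement with C8 spanning C5 and C6. It pictured the cyano group carrying partial negative charge during the transfer, paired with an allyl fragment carrying positive charge. The amino group on the central carbon C4 was thought to help that separation of charge only weakly. The forecaster argued that a shift of this type was not orbital-allowed in the simple sense. It concluded that the barrier should lie in the range of unassisted group migrations. The forecaster judged that turning an internal double bond into a terminal one would leave the two ends of the path close in energy, and that this would put the transition state near the middle of the path, as a central one. It expected both partial bonds at the transition state to be long, and it expected the forming C5-C8 to be somewhat longer than the breaking C6-C8.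

The calculation speaks to three things: the height of the barrier, the lengths of the two bonds to C8, and the position of the transition state along the path. One saddle point and the minima on its two sides are the whole of the evidence here, and nothing below concerns a rate or a second pathway.

The height of the step comes next. For the energies, the level is ωB97M-V/def2-TZVP//B3LYP-D3(BJ)/def2-SVP in the gas phase and the energies are given in electronic energy, unless something else is named; a barrier is counted from the minimum at the reactant end of the path. The barrier in electronic energy above the minimum at the reactant end of the path in the gas phase, always with the saddle point and the minima on both sides as optimised at B3LYP-D3(BJ)/def2-SVP, comes to 81.8 kcal/mol at B3LYP-D3(BJ)/def2-SVP, 82.9 kcal/mol at M06-2X/def2-TZVP and 81.7 kcal/mol at ωB97M-V/def2-TZVP. The blind forecast of 42.0 kcal/mol for the barrier in electronic energy above the minimum at the reactant end of the path at ωB97M-V/def2-TZVP//B3LYP-D3(BJ)/def2-SVP in the gas phase lies 39.7 kcal/mol under the calculated value.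

The geometry turns on the two bonds to C8. The reactant has the cyano group on C6, with C6-C8 at 1.47 Å at the reactant end of the path. The product has it on C5, with C5-C8 at 1.47 Å at the product end of the path. At the transition state the reacting atoms form a ring of four atoms, C4, C5, C6 and C8. The optimised saddle point has C5-C8 at 1.66 Å at the transition state. The forecast of 2.15 Å for C5-C8 is 0.49 Å longer than the calculated value. The other bond to C8 comes in with C6-C8 at 1.69 Å. The forecast of 2.05 Å for C6-C8 is 0.36 Å longer than the calculated value. Set side by side, C5-C8 at the transition state, 1.66 Å, and C6-C8, 1.69 Å, are about the same.

The last question is where the transition state stands along the path. By bond order is meant the Wiberg bond order in the IAO basis, by charge the IAO charge, at B3LYP-D3(BJ)/def2-SVP. The saddle point carries a C5-C8 bond order of 0.71 at the transition state and a C6-C8 bond order of 0.70. The two bonds at C4 show a C6-C4 bond order of 1.07 and a C4-C5 bond order of 1.05. C5-C8 has covered 68% of the way to its product bond order, and C6-C8 has covered 34% of the way to its product bond order. At the transition state, C5-C8 is further along than C6-C8. On average the two forming and breaking bonds stand at 51% of their change in bond order at the transition state, with a synchronicity of 0.66 at the transition state. Along the path the bonds change in one stage. The blind forecast that the transition state would be central holds: this is a central transition state.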